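`Cl[C:7]#[N+:9][O-:6].O=C(Oc1ccccc1)[CH:1]=[CH2:8]>>O=C(Oc1ccccc1)[C@H:1]1[O:6][N:9]=[C:7](Cl)[CH2:8]1`

`Cl[C:7]#[N+:9][O-:6].CC(C)OC(=O)[CH:1]=[CH2:8]>>CC(C)OC(=O)[C@H:1]1[O:6][N:9]=[C:7](Cl)[CH2:8]1`

One class holds both reactions shown: taken from left to right as drawn, either one is a 1,3-dipolar cycloaddition of a nitrile oxide to an alkene.

The single change between the two structures is the group on the ester oxygen: a phenyl ring in the phenyl member, an isopropyl group in the isopropyl member. The left-hand side of each reaction holds two separate molecules. One is the same in both members: a nitrile oxide in which chlorine stands on C7, C7 is triply bonded to N9 and N9 is bonded to O6, with a formal positive charge on N9 and a formal negative charge on O6. The other is an alkene whose terminal methylene carbon C8 is double-bonded to C1, and C1 carries the ester group. The right-hand side of each reaction holds one molecule, built around a five-membered ring of C1, O6, N9, C7 and C8. Two bonds are new there: C7-C8 and O6-C1. C8-C1 drops to a single bond. C7-N9, triple on the left-hand side, is drawn double on the right-hand side, and the formal charges on N9 and O6 are gone. The changed group stands on none of the atoms whose bonds change and next to none of them. On each side it is bound to the ester oxygen, that oxygen to the carbonyl carbon, and that carbon to C1, which places its point of attachment three bonds from C1.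

Neither the level nor the medium changes: each number is a reaction energy at B3LYP-D3(BJ)/def2-SVP in the gas phase; the same structures, optimised at B3LYP-D3(BJ)/def2-SVP, are used for both kinds of energy, and the harmonic frequencies come from that level; lower means further towards the negative; at 1.0 kcal/mol or less apart, two reaction energies are too close to call; one definition serves both members: right-hand side less left-hand side, taken between the separate, relaxed molecules of the two sides; the conditions behind a free energy are an ideal gas at 1 atm for each molecule, and 298.15 K; a product that is one molecule has less free motion than the two reactants had, and only the free energy counts that loss of entropy. The phenyl member has a reaction energy of -49.8 kcal/mol in electronic energy, the isopropyl member one of -50.7 kcal/mol: a difference of 0.9 kcal/mol, too close to call. In free energy, -31.6 kcal/mol is computed as the reaction energy of the phenyl member, -33.3 kcal/mol as that of the isopropyl member; the isopropyl member's reaction energy is the lower of the two, by 1.7 kcal/mol. On paper, the isopropyl member's reaction forwards and the phenyl member's backwards add up to an exchange, whose energy is the isopropyl member's reaction energy less the phenyl member's. The shifts from electronic energy to free energy are +18.2 kcal/mol (the phenyl member) and +17.4 kcal/mol (the isopropyl member); the difference between the two changes by 0.8 kcal/mol, from -0.9 kcal/mol to -1.7 kcal/mol. The count for this class covers 865 pairs built from 961 reactions: by size, reaction energies shift by 17.2 kcal/mol in the median and differences change by 0.5 kcal/mol; eight in ten differences change by no more than 1.0 kcal/mol; ranking is possible in electronic energy for 624 pairs: in free energy the ranking comes out the same in 553, opposite in none, too close to call in 71; this pair was itself counted. For a pair of the class that was not counted, the difference in free energy can be put equal to the one in electronic energy, a rule that is off by 1.0 kcal/mol or less eight times out of ten; the lower member stays the lower in 553 of 624 pairs that can be ranked; single reaction energies are shifted at least twice as much, 17.2 kcal/mol against 0.5 kcal/mol in the median; agreement between the two settings is counted; the accuracy of the harmonic treatment is a separate matter. Carried over unchanged, this pair's difference would be off by 0.8 kcal/mol, within the 1.0 kcal/mol allowed; and a ranking is possible in free energy (the isopropyl member lower) but not in electronic energy.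

How often such an estimate holds was counted on some computed cases of the class; for further cases it may hold less often.

B3LYP-D3(BJ)/def2-SVP puts the electronic reaction energies too high: on the same geometries ωB97M-V/def2-TZVP gives -58.1 kcal/mol for the phenyl member and -58.2 kcal/mol for the isopropyl member.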